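We give the forecaster the two structures and the bonds that change, and we hold back every number of the calculation. On the board stands the step: `O=c1o[cH:5][cH:6][cH:4][cH:1]1.COC[CH:3]=[CH2:2]>>COC[C@H:3]1[C@H:5]2OC(=O)[C@H:1]([CH:4]=[CH:6]2)[CH2:2]1`. The step drawn here, read from left to right, is a Diels-Alder reaction of a 2-pyrone with an alkene. Partner A is `O=c1[cH:1][cH:4][cH:6][cH:5]o1`, which bears C1, C4, C5 and C6, and partner B is `[CH2:2]=[CH:3]COC`, which bears C2 and C3.

Read the drawing first. C1 sits next to the carbonyl carbon, and C5 sits next to the ring oxygen. C3 carries the methoxymethyl group, and C2 is a bare methylene end. Two bonds form, C1-C2 and C5-C3, and the six-membered ring of partner A becomes part of a bicyclic adduct. C4-C6 rises to a double bond, while C1-C4, C6-C5 and C2-C3 each drop to a single bond.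

The forecaster pictured the ring as polarized. It reasoned, mistakenly, that C1 would be electron-poor through the carbonyl group and that C5 would be somewhat electron-rich through the ring oxygen; in fact these groups make C5 the electron-poor end and C1 the more electron-rich one. The forecaster judged that neither partner was strongly activated. It thought that the ring would have to give up part of its delocalization and bend into a bicyclic bridge. The forecaster reasoned that the barrier would have to pay for all of this. The forecaster expected C1-C2 to be the more advanced bond because C2 was the bare end and because it mistook C1 for the more electron-deficient terminus. It expected C5-C3 to lag at the substituted carbon. The forecaster judged that the transition state would be central.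

Now we turn to the calculation. Its saddle point has a single imaginary frequency of 501i cm-1. The path has a single stage.

At the methylene end, the optimised structure has a C1-C2 distance of 2.23 Å at the transition state. The forecast of 2.15 Å for C1-C2 came out 0.08 Å too short, which counts as a hit. At the substituted end, the same structure has a C5-C3 distance of 2.18 Å. The forecast of 2.35 Å for C5-C3 came out 0.17 Å too long. C5-C3 at the transition state, 2.18 Å, is shorter than C1-C2, 2.23 Å. The adduct has a C1-C2 distance of 1.56 Å at the product end of the path and a C5-C3 distance of 1.55 Å.

What do the frontier orbitals of the two molecules look like? Partner A has the HOMO of partner A at -6.7 eV at B3LYP-D3(BJ)/def2-SVP and the LUMO of partner A at -1.9 eV at B3LYP-D3(BJ)/def2-SVP. Partner B has the HOMO of partner B at -7.0 eV at B3LYP-D3(BJ)/def2-SVP and the LUMO of partner B at 0.1 eV at B3LYP-D3(BJ)/def2-SVP. The gap from the HOMO of partner A to the LUMO of partner B at B3LYP-D3(BJ)/def2-SVP, 6.8 eV, is larger than the gap from the HOMO of partner B to the LUMO of partner A at B3LYP-D3(BJ)/def2-SVP, 5.1 eV.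

How much does it cost to reach the saddle point? For that question, energies are given in free energy (harmonic, 1 atm) at ωB97X-D/def2-SVP//B3LYP-D3(BJ)/def2-SVP in the gas phase, unless something else is named, and a barrier is counted from the complex of the two partners. We begin with the bending of the two molecules. The electronic distortion energy of partner A at B3LYP-D3(BJ)/def2-SVP in the gas phase, 21.3 kcal/mol, is larger than that of partner B, 12.5 kcal/mol. Set against that stands an electronic interaction energy of -19.6 kcal/mol between the two distorted partners at the transition state at B3LYP-D3(BJ)/def2-SVP in the gas phase. The 21.3 kcal/mol of electronic energy to distort partner A, the 12.5 kcal/mol of electronic energy to distort partner B and the electronic interaction energy of -19.6 kcal/mol between them add up to the barrier of 14.2 kcal/mol in electronic energy above the separated molecules at B3LYP-D3(BJ)/def2-SVP in the gas phase.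

Next we count from the complex. The calculation then gives a 28.7 kcal/mol barrier in free energy (harmonic, 1 atm) above the complex of the two partners at ωB97X-D/def2-SVP//B3LYP-D3(BJ)/def2-SVP in the gas phase. The blind forecast of 32.0 kcal/mol for the barrier in free energy (harmonic, 1 atm) above the complex of the two partners at ωB97X-D/def2-SVP//B3LYP-D3(BJ)/def2-SVP in the gas phase came out 3.3 kcal/mol too high. Past the saddle point, the path runs down to the adduct, with a -21.6 kcal/mol reaction energy in free energy (harmonic, 1 atm) between the minima at the two ends of the path at ωB97X-D/def2-SVP//B3LYP-D3(BJ)/def2-SVP in the gas phase.

One convention before we look at the bonds themselves: charges are IAO charges and bond orders are Wiberg bond orders in the IAO basis, at B3LYP-D3(BJ)/def2-SVP. The forming bonds show a bond order of 0.38 for C1-C2 at the transition state and a bond order of 0.39 for C5-C3. The ring of partner A shows a bond order of 1.49 for C4-C6, a bond order of 1.36 for C1-C4 and a bond order of 1.35 for C6-C5. Partner B shows a bond order of 1.48 for C2-C3.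

How far have the new bonds come? C1-C2 has covered 39% of the way to its product bond order, and C5-C3 has covered 40% of the way to its product bond order. The two forming bonds have made 39% of their change in bond order on average. At the transition state, C5-C3 and C1-C2 are about equally far along, with a synchronicity of 0.99 at the transition state. The blind forecast that the transition state would be central does not hold: this is an early transition state.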